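`O=[N+]([O-])c1ccc(/[CH:1]=[CH:8]\[O:6][CH2:4][C:3]#[CH:7])cc1`

C1-C7 has to be made and O6-C4 has to be broken, and both changes are drawn in `O=[N+]([O-])c1ccc(/[CH:1]=[CH:8]\[O:6][CH2:4][C:3]#[CH:7])cc1>>O=[N+]([O-])c1ccc([C@H:1]([CH:7]=[C:3]=[CH2:4])[CH:8]=[O:6])cc1`. As drawn, from left to right, this step is a propargyl Claisen-type [3,3]-sigmatropic rearrangement to an allene.

Left side: the reactant is an open-chain ether, with O6 joined to C8 and to C4. C1-C8 is drawn as a double bond. C8 carries O6 and one hydrogen; C1 carries one hydrogen and a benzene ring with a nitro group para to C1. That ring and O6 are drawn on the same side of the double bond. On the other side of O6 is the propargyl unit: C4 is a methylene carbon bonded to C3, and C3-C7 is a triple bond with one hydrogen on C7.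

Right side: the product is an aldehyde. C8-O6 rises to a double bond, with C8 as the aldehyde carbon bearing one hydrogen. C1-C8 drops to a single bond. C4-C3 rises to a double bond, and C3-C7, triple on the left, is double on the right. That gives the allene chain of C7, C3 and C4, with C4 as a methylene end and C7 bearing one hydrogen. C1 now holds four different groups: a hydrogen, the nitrophenyl ring, the aldehyde carbon C8 and the allene carbon C7. The product is drawn as a single configuration at C1. The reacting atoms C1, C8, O6, C4, C3 and C7 make up a ring of six at the transition state.

Both levels are run on one set of geometries, from B3LYP-D3(BJ)/def2-SVP; by reaction energy is meant the difference between the reactant and the product, each at its lowest located minimum; electronic energies in the gas phase are used throughout. This step's reaction energy is -14.6 kcal/mol at M06-2X/def2-TZVP and -18.2 kcal/mol at ωB97M-V/def2-TZVP; that is a shift of -3.6 kcal/mol. Among the 197 steps counted for this class, the shift has a median of -3.1 kcal/mol, eight of ten from -3.8 kcal/mol to -2.7 kcal/mol; this step, one of those counted, lies inside that span. For a further step of this class, take 3.1 kcal/mol off the value at M06-2X/def2-TZVP, and the result estimates its reaction energy at ωB97M-V/def2-TZVP, give or take 0.7 kcal/mol, as far as that span reaches from the median; such a margin covers the move from one level to the other and says nothing of the error left at the second. For this step the rule yields -14.6 kcal/mol less 3.1 kcal/mol, that is -17.7 kcal/mol, where ωB97M-V/def2-TZVP gives -18.2 kcal/mol, a gap of 0.5 kcal/mol, inside the margin.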